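Which bonds have to be made and broken in `C[N+:6](=[CH2:9])[C-:4](C#N)[C:8](C1CC1)=[O:7]>>C[N:6]1[CH2:9][O:7][C:8](C2CC2)=[C:4]1C#N`?

As drawn, from left to right, this step is a ring closure of an acyl azomethine ylide to a 4-oxazoline.

What is the molecule on the left? It is a single species, neutral overall, with two formal charges of opposite sign: positive on N6 and negative on C4. N6 is tied to the methylene carbon C9 by a double bond, and C8 is tied to the oxygen O7 by a double bond.

What is the molecule on the right? It is a single neutral species with no formal charge on any atom, built around a five-membered ring of three carbons, one nitrogen and one oxygen.

Which bond is new on the product side? C9-O7 forms, joining the methylene carbon to the carbonyl oxygen, and this new bond closes the ring.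

Which bonds are gone? No bonded pair of atoms comes apart entirely; what is lost is a double bond in two places. N6-C9 drops to a single bond, and C8-O7 drops to a single bond. C4-C8 rises to a double bond, the one double bond of the ring.

What sits at the reacting atoms? C4 carries the cyano group, C8 the cyclopropyl group, N6 a methyl group and C9 two hydrogens.

Both reaction energies are taken between the reactant and the product, each at its lowest located minimum, the reactant side's energy being taken off the product side's; throughout this class one molecule becomes another; geometries, harmonic frequencies and energies are all computed at B3LYP-D3(BJ)/def2-SVP in the gas phase.

A correction of +1.0 kcal/mol leads from this step's reaction energy of -1.5 kcal/mol in electronic energy to -0.5 kcal/mol with zero-point energy.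

Every vibration keeps some energy even at absolute zero, its zero-point energy, and the correction is the change of that energy; as many molecules leave as entered, and what changes is how stiff the vibrations are.

Over all 17,607 computed steps in which one molecule becomes another, whatever their class, none larger than 26 non-hydrogen atoms, 0.0 kcal/mol is the median correction, and from -0.9 kcal/mol to +1.9 kcal/mol lie four in five; where no class is known, the rule by the count of molecules adds nothing to the electronic reaction energy; keep a margin of 1.9 kcal/mol.

+1.1 kcal/mol is the median correction of 55 counted steps of this one class; four in five of them lie from +0.9 kcal/mol to +1.3 kcal/mol; this step's own correction lies inside that range.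

The class's own rule puts the reaction energy with zero-point energy of a further step of the class at its electronic reaction energy plus 1.1 kcal/mol, margin 0.2 kcal/mol (how far that range reaches from its median: at least four in five of the counted steps stay within that margin); both margins are on the correction between the two kinds of energy, neither on the level's own error.

On this step the rule by the count of molecules adds nothing: -1.5 kcal/mol against -0.5 kcal/mol computed, 1.0 kcal/mol apart, inside the count's margin of 1.9 kcal/mol.

The class's rule on this step: -1.5 kcal/mol plus 1.1 kcal/mol gives -0.4 kcal/mol, which lies 0.1 kcal/mol from the computed -0.5 kcal/mol, inside the class's margin of 0.2 kcal/mol; on this step the class's rule is the closer of the two.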